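Start with the diazo compound, `COC(=O)[C:5](C#N)=[N+:2]=[N-:4]`. Its carbon C5 bears an ester group and a cyano group, and it is bonded to N2, which in turn carries the terminal nitrogen N4. The other molecule, `Cl[C:9]#[CH:7]`, is a two-carbon alkyne: C9 bears the chlorine and C7 bears the hydrogen. The two ends of the alkyne differ, and so do the two ends of the diazo unit.

Which atoms can join? C5 must bond to one alkyne carbon and N4 to the other, and there are two ways to do that. On the substituted carbon at carbon path, C5-C9 forms and N4-C7 forms, as in `COC(=O)[C:5](C#N)=[N+:2]=[N-:4].Cl[C:9]#[CH:7]>>COC(=O)[C@:5]1(C#N)[N:2]=[N:4][CH:7]=[C:9]1Cl`. Chlorine then stands on the ring carbon next to C5, in `COC(=O)[C@:5]1(C#N)[N:2]=[N:4][CH:7]=[C:9]1Cl`. On the substituted carbon at nitrogen path, C5-C7 forms and N4-C9 forms, as in `COC(=O)[C:5](C#N)=[N+:2]=[N-:4].Cl[C:9]#[CH:7]>>COC(=O)[C@@:5]1(C#N)[N:2]=[N:4][C:9](Cl)=[CH:7]1`. Chlorine then stands on the ring carbon next to nitrogen, in `COC(=O)[C@:5]1(C#N)[CH:7]=[C:9](Cl)[N:4]=[N:2]1`. Each route closes a ring of five atoms, and C5 keeps the ester group and the cyano group in that ring. On both routes C5-N2 drops to a single bond, and the triple bond between C7 and C9 drops to a double bond.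

Which route would have the lower barrier? The forecaster reasoned that the ester and cyano groups would pull the empty frontier orbital of the diazo compound down and give it its largest lobe on N4. The forecaster thought that the chlorine lone pair would push density into the triple bond and enlarge the filled-orbital lobe on C7. The forecaster judged that the interaction of these two lobes would set the N4-C7 bond and force C9 onto C5. The two groups on C5 should resist a chlorine-bearing carbon beside them, but the forecaster judged that orbital matching would outweigh this. The forecaster expected that the substituted carbon at carbon path would have the lower barrier.

Energies are given in electronic energy at ωB97M-V/def2-TZVP//B3LYP-D3(BJ)/def2-SVP in the gas phase, unless something else is named, and a barrier is counted from the separated molecules. For the comparison of the two routes, the blind forecast that the substituted carbon at carbon path would have the lower barrier does not hold: the barrier in electronic energy above the separated molecules at ωB97M-V/def2-TZVP//B3LYP-D3(BJ)/def2-SVP in the gas phase on the substituted carbon at carbon path, 23.4 kcal/mol, and that on the substituted carbon at nitrogen path, 22.6 kcal/mol, are about the same.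

How wide is the gap between them? The barrier in electronic energy above the separated molecules at ωB97M-V/def2-TZVP//B3LYP-D3(BJ)/def2-SVP in the gas phase of the substituted carbon at nitrogen path and that of the substituted carbon at carbon path lie 0.8 kcal/mol apart, which counts as about the same. The substituted carbon at nitrogen path and the substituted carbon at carbon path lie too close to name a winner.

What do the two saddle points look like? Each has its reacting atoms in a ring of five atoms, and in each the ester carbonyl group is s-trans to the reacting C5-N2 double bond. Charges are IAO charges and bond orders are Wiberg bond orders in the IAO basis, at B3LYP-D3(BJ)/def2-SVP. One saddle point has 2.31 Å for C5-C9 and 2.14 Å for N4-C7 at the transition state of the substituted carbon at carbon path, and at the transition state of the substituted carbon at carbon path, N4-C7 and C5-C9 are about equally far along. The other has 2.25 Å for C5-C7 and 2.21 Å for N4-C9 at the transition state of the substituted carbon at nitrogen path. The transition state is early in both paths.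

What about the charges on the atoms of the diazo unit? The two paths are about the same in the charge on C5 and the charge on N4, all at the transition state. Turning to the alkyne carbons, the calculation places a charge of -0.11 e on C9 at the transition state of the substituted carbon at carbon path and a charge of -0.23 e on C7. The same two atoms on the rival route carry a charge of -0.12 e on C9 at the transition state of the substituted carbon at nitrogen path and a charge of -0.22 e on C7.

Ring closure leads to the two products drawn above. The reaction energy in electronic energy between the separate, relaxed molecules of the two sides at ωB97M-V/def2-TZVP//B3LYP-D3(BJ)/def2-SVP in the gas phase on the substituted carbon at carbon path, -44.8 kcal/mol, and that on the substituted carbon at nitrogen path, -45.6 kcal/mol, are about the same. For the second set of barriers, the barrier in electronic energy above the separated molecules at B3LYP-D3(BJ)/def2-SVP in the gas phase on the substituted carbon at carbon path, 17.5 kcal/mol, and that on the substituted carbon at nitrogen path, 17.7 kcal/mol, are about the same.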